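Let us begin with what the forecaster could see. It had the two structures, the bonds that change, the level, the medium and the question; it had no number of the calculation. We put on the board what it saw: `CC[CH:3]=[C:6]=O.CCC=[C:5]=[O:7]>>CC/C=[C:5]1\[C@H:3](CC)[C:6](=O)[O:7]1`.

The step drawn here, read from left to right, is a [2+2] cycloaddition of two ketenes to a 4-alkylidene beta-lactone (the diketene type).

Partner A is `CCC=C=O`, which bears C3 and C6, and partner B is `CCC=C=O`, which bears C5 and O7.

Both molecules have the same drawn structure: a terminal carbon with an ethyl group and a hydrogen, doubly bonded to a central carbon, which is doubly bonded to oxygen. What differs is the part each plays in the drawing. In one molecule we mark C3 and C6, the carbon-carbon double bond; in the other we mark C5 and O7, the carbon-oxygen double bond. The product as drawn has a four-membered ring with one ring oxygen. C3-C5 forms between the ethyl-bearing carbon of partner A and the central carbon of partner B. C6-O7 forms between the central carbon of partner A and the oxygen of partner B. C3-C6 drops to a single bond, and C5-O7 drops to a single bond. C6 keeps its own oxygen as a carbonyl group, C3 keeps its ethyl group as a ring substituent, and C5 ends with a double bond out of the ring to the carbon that carries the other ethyl group.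

The board gives neither a height nor a length, and here the forecaster had to reason. The forecaster pictured C3 meeting C5 as the productive contact. It reasoned that C3 would carry nucleophilic character and that C5 would be the most electrophilic atom of partner B. The forecaster expected C3-C5 to carry the orbital interaction, and it expected that bond to be advanced at the transition state. The forecaster expected C6-O7 to stay long and largely unformed, and it thought that bond would close past the transition state. The forecaster reasoned that the ethyl groups should add to the barrier, and it thought a donor effect would make C5 less electrophilic. It guessed a figure for each of the two lengths and a figure for the barrier in enthalpy. The forecaster concluded that one developed bond and one long distance would make the transition state central.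

Now we go to the calculation, one question at a time. The calculation finds a single imaginary frequency of 298i cm-1. Take C3-C5 on the board. The optimised structure has C3-C5 at 1.64 Å at the transition state. The forecast of 2.10 Å for C3-C5 came out 0.46 Å too long. Now the other new bond. Here the geometry gives C6-O7 at 2.42 Å. The forecast of 2.50 Å for C6-O7 came out 0.08 Å too long, which counts as a hit. Beside these two we write C3-C5 at 1.52 Å at the product end of the path and C6-O7 at 1.39 Å.

The charges are IAO charges and the bond orders are of Wiberg's kind, in the IAO basis, at B3LYP-D3(BJ)/def2-SVP. With that on the board, we ask how far each new bond has come. C3-C5 has made 74% of its change in bond order at the transition state. C6-O7 has made 15% of its change in bond order. On average the two forming bonds stand at 44% of their change in bond order. The blind forecast that the transition state would be central holds: the saddle point is central. The old bonds on the board carry C3-C6 with a bond order of 1.18 at the transition state and C5-O7 with a bond order of 1.42. Then the sequence along the path. Along the path C3-C5 changes before C6-O7, and along the path the bonds change in one stage.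

Next we follow the charge between the two molecules. Partner A has given up 0.46 e of charge at the transition state, and partner B has taken up 0.46 e of charge at the transition state. We add the frontier orbitals of the two partners. The gap from the HOMO of partner A to the LUMO of partner B at B3LYP-D3(BJ)/def2-SVP, 5.3 eV, and the gap from the HOMO of partner B to the LUMO of partner A at B3LYP-D3(BJ)/def2-SVP, 5.3 eV, are about the same.

Now we turn to energies. Unless something else is named, an energy here is an enthalpy at ωB97M-V/def2-TZVP on geometries from B3LYP-D3(BJ)/def2-SVP in the gas phase, and a barrier is counted from the separated molecules. Distorting each partner has its price, and the electronic distortion energy of partner A at B3LYP-D3(BJ)/def2-SVP in the gas phase, 13.5 kcal/mol, is smaller than that of partner B, 34.1 kcal/mol. Against that cost stands an electronic interaction energy of -28.8 kcal/mol between the two distorted partners at the transition state at B3LYP-D3(BJ)/def2-SVP in the gas phase. The overall step comes with a reaction energy of -29.1 kcal/mol in enthalpy between the separate, relaxed molecules of the two sides at ωB97M-V/def2-TZVP//B3LYP-D3(BJ)/def2-SVP in the gas phase. Last is the climb itself. The calculation gives a barrier of 18.9 kcal/mol in electronic energy above the separated molecules at B3LYP-D3(BJ)/def2-SVP in the gas phase. Then comes a barrier of 21.7 kcal/mol in enthalpy above the separated molecules at ωB97M-V/def2-TZVP//B3LYP-D3(BJ)/def2-SVP in the gas phase. The blind forecast of 26.0 kcal/mol for the barrier in enthalpy above the separated molecules at ωB97M-V/def2-TZVP//B3LYP-D3(BJ)/def2-SVP in the gas phase came out 4.3 kcal/mol too high.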